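Two bonds have to be made in `C/[CH:2]=[CH:3]/[CH:1]=[CH2:6].O=C1C[C:7](=[CH2:5])C(=O)O1>>C[C@H:2]1[CH:3]=[CH:1][CH2:6][C@@:7]2(CC(=O)OC2=O)[CH2:5]1`: C6-C7 forms between the methylene end of the diene and a ring carbon of the other partner, and C2-C5 forms between the far end of the diene and the methylene carbon of that partner. The diene is an open chain of five carbons. C6 is double-bonded to C1, C1 is joined by a single bond to C3, C3 is double-bonded to C2, and C2 carries a methyl group. The other partner is itaconic anhydride, a five-membered ring in which two carbonyl groups are linked through a ring oxygen. C7 is a ring atom with a carbonyl carbon on one side and a ring methylene on the other, and its double bond runs out of the ring to C5. C6-C1, C3-C2 and C7-C5 each drop to a single bond, and C1-C3 rises to a double bond. New in the product is a six-membered ring of C2, C3, C1, C6, C7 and C5. In it C2 bears a methyl group and a hydrogen, and C7 has four carbon neighbours and belongs to both rings.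

This reaction's class has a card (the numbers of one class's reactions, counted together), which rests on 50 reactions of our own computing; each is, as drawn, a Diels-Alder reaction; they all pair itaconic anhydride or a monosubstituted alkene with a 1-substituted or 2-substituted open-chain diene, or a 1,1-disubstituted alkene with a 2-substituted one; of each the card counts the path that puts the dienophile's carbonyl group on its double bond exo (away from the diene's inner carbons) and places the carbon that bears it 1,3 to the diene's substituted carbon on the new ring. All energies here are electronic, at ωB97M-V/def2-TZVP//B3LYP-D3(BJ)/def2-SVP in the gas phase, and a barrier is measured from the separated molecules. From 15.3 kcal/mol to 22.0 kcal/mol run the middle eight tenths of the card's barriers; the median of all is 16.7 kcal/mol. The card checks itself: one member is left out and estimated by the median of the rest, and so each in turn; the mean miss is 2.0 kcal/mol, and for 72% of the members the estimate comes within two kcal/mol. Left out in its turn, this reaction is given 16.7 kcal/mol. This reaction's own calculation finds a barrier of 16.3 kcal/mol. The range of eight in ten of the card's barriers has this one inside it. At 0.4 kcal/mol too high, the estimate's miss is smaller than the card's mean error of 2.0 kcal/mol. The card tells the two forming bonds by their length: in each of its reactions the shorter one and the longer one; at the saddle point, for the shorter forming bond (C2-C5 here) eight of ten of the card's reactions have 2.05 Å to 2.13 Å, the card estimates 2.10 Å, and the calculation gives 2.10 Å; for the longer forming bond (C6-C7 here) eight of ten of the card's reactions have 2.39 Å to 2.50 Å, the card estimates 2.46 Å, and the calculation gives 2.43 Å.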